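Two bonds have to be made in `O=C1CC[N+:5](=[CH2:6])[N-:9]1.COC(=O)C[N:3]=[CH2:4]>>COC(=O)C[N:3]1[N:9]2C(=O)CC[N:5]2[CH2:6][CH2:4]1`: C6-C4 and N9-N3. Of the drawn double bonds, C6-N5 drops to a single bond and C4-N3 drops to a single bond. The left partner is a five-membered ring in which N5 carries the positive formal charge and N9, bonded to it, the negative one. C6 is a methylene end on N5. In the right partner, C4 is a methylene end on N3, and N3 also bears a methylene group attached to the methyl ester group. The product holds a new five-membered ring through N3, N9, N5, C6 and C4, and the old ring survives beside it. The step drawn here, read from left to right, is a 1,3-dipolar cycloaddition of an azomethine imine to an imine. This way round is one of two ways in which these two partners could add; calculation alone does not settle which way such partners take in an experiment.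

Where does the calculation place the saddle point? It has the endo shape, and it was optimised, with the minima on both sides, at B3LYP-D3(BJ)/def2-SVP in the gas phase. Every other level here is a single point on those geometries. What is open is how high the barrier stands and how far that number differs from level to level. For all that comes next, unless the sentence names something else, read every energy as electronic energy at B3LYP-D3(BJ)/def2-SVP in the gas phase and every barrier as measured from the separated molecules.

What does the next level do to the barrier? With B3LYP-D3(BJ)/def2-SVP as the reference, M06-2X/6-311+G(d,p)//B3LYP-D3(BJ)/def2-SVP gives a barrier, counted from the separated molecules, that is 5.4 kcal/mol higher, in electronic energy in the gas phase.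

And the remaining level? With B3LYP-D3(BJ)/def2-SVP as the reference, ωB97X-D/6-311+G(d,p)//B3LYP-D3(BJ)/def2-SVP gives a barrier, counted from the separated molecules, that is 4.3 kcal/mol higher, in electronic energy in the gas phase.

How high, then, are the barriers themselves? For this step, one set of structures, the saddle point and the minima on both sides as optimised at B3LYP-D3(BJ)/def2-SVP, gives a barrier in electronic energy above the separated molecules in the gas phase of 13.0 kcal/mol at B3LYP-D3(BJ)/def2-SVP, 18.4 kcal/mol at M06-2X/6-311+G(d,p) and 17.3 kcal/mol at ωB97X-D/6-311+G(d,p).

Now the energy between the two sides of the step. The level of the geometry yields a reaction energy that comes to -18.8 kcal/mol in electronic energy between the separate, relaxed molecules of the two sides at B3LYP-D3(BJ)/def2-SVP in the gas phase. Next comes a reaction energy that comes to -19.8 kcal/mol in electronic energy between the separate, relaxed molecules of the two sides at M06-2X/6-311+G(d,p)//B3LYP-D3(BJ)/def2-SVP in the gas phase. The remaining level yields a reaction energy that comes to -20.8 kcal/mol in electronic energy between the separate, relaxed molecules of the two sides at ωB97X-D/6-311+G(d,p)//B3LYP-D3(BJ)/def2-SVP in the gas phase.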